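Student: How high is the barrier of this ring closure, and which number should I call "the barrier"?

Tutor: Start with the step as drawn: `COC(=O)C[C:7](/[CH:9]=[CH:5]/COC[CH:1]=[CH2:6])=[CH2:8]>>COC(=O)C[C:7]1=[CH:9][C@H:5]2COC[C@H:1]2[CH2:6][CH2:8]1`. C7 carries a methylene that leads to the ester group, and C7 is double-bonded to the methylene end C8. C5 carries a chain of methylene, oxygen and methylene that reaches C1, and C1 is double-bonded to the methylene end C6. New bonds form at C5-C1 and C8-C6, and C9-C7 rises to a double bond, while C7-C8, C5-C9 and C1-C6 drop to single bonds. The product holds a six-membered carbon ring fused to a five-membered ring containing the oxygen.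

The step drawn here, read from left to right, is an intramolecular Diels-Alder reaction.

The forecaster reasoned that nothing activated this pairing. The forecaster thought that the alkene lacked any withdrawing group and that the ester was too remote to conjugate. The forecaster expected the intrinsic cost of a concerted six-electron cyclization to set the barrier. The forecaster thought the short tether would add to that cost by forcing a bent geometry. Counting from the extended, lowest conformer was expected to add further. The forecaster reasoned that trading two pi bonds for two sigma bonds would release energy, and it expected the new cis-fused rings to give some of that back.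

Now to the energies: unless the sentence names something else, read every energy as electronic energy at ωB97M-V/def2-TZVP on geometries from B3LYP-D3(BJ)/def2-SVP in the gas phase and every barrier as measured from the reactant at its lowest located minimum. For this saddle point the calculation gives a 24.0 kcal/mol barrier in electronic energy above the reactant at its lowest located minimum at ωB97M-V/def2-TZVP//B3LYP-D3(BJ)/def2-SVP in the gas phase. The blind forecast of 28.0 kcal/mol for the barrier in electronic energy above the reactant at its lowest located minimum at ωB97M-V/def2-TZVP//B3LYP-D3(BJ)/def2-SVP in the gas phase was 4.0 kcal/mol too high.

Now change the kind of energy. Zero-point energy is the vibrational energy that a molecule keeps even in its lowest vibrational state. Including it leaves a 25.0 kcal/mol barrier in electronic energy with zero-point energy above the reactant at its lowest located minimum at ωB97M-V/def2-TZVP//B3LYP-D3(BJ)/def2-SVP in the gas phase. Enthalpy comes with a 23.6 kcal/mol barrier in enthalpy above the reactant at its lowest located minimum at ωB97M-V/def2-TZVP//B3LYP-D3(BJ)/def2-SVP in the gas phase. The harmonic treatment brings a 28.4 kcal/mol barrier in free energy (harmonic, 1 atm) above the reactant at its lowest located minimum at ωB97M-V/def2-TZVP//B3LYP-D3(BJ)/def2-SVP in the gas phase. Treating the low modes separately brings a 27.2 kcal/mol barrier in free energy (low modes after Grimme, 1 atm) above the reactant at its lowest located minimum at ωB97M-V/def2-TZVP//B3LYP-D3(BJ)/def2-SVP in the gas phase. The standard state is the last switch, and the harmonic route then carries a 28.4 kcal/mol barrier in free energy (harmonic, 1 M) above the reactant at its lowest located minimum at ωB97M-V/def2-TZVP//B3LYP-D3(BJ)/def2-SVP in the gas phase. The Grimme route carries a 27.2 kcal/mol barrier in free energy (low modes after Grimme, 1 M) above the reactant at its lowest located minimum at ωB97M-V/def2-TZVP//B3LYP-D3(BJ)/def2-SVP in the gas phase.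

Where does the count start? Taken from where the path itself begins, the climb comes out as a 21.5 kcal/mol barrier in electronic energy above the minimum at the reactant end of the path at ωB97M-V/def2-TZVP//B3LYP-D3(BJ)/def2-SVP in the gas phase.

Now, where the step leads. The path ends with a reaction energy of -44.4 kcal/mol in electronic energy between the minima at the two ends of the path at ωB97M-V/def2-TZVP//B3LYP-D3(BJ)/def2-SVP in the gas phase. The same path also has a reaction energy of -41.4 kcal/mol in electronic energy between the minima at the two ends of the path at B3LYP-D3(BJ)/def2-SVP in the gas phase. Reactant and product have a reaction energy of -41.9 kcal/mol in electronic energy between the reactant and the product, each at its lowest located minimum at ωB97M-V/def2-TZVP//B3LYP-D3(BJ)/def2-SVP in the gas phase. The blind forecast of -38.0 kcal/mol for the reaction energy in electronic energy between the reactant and the product, each at its lowest located minimum at ωB97M-V/def2-TZVP//B3LYP-D3(BJ)/def2-SVP in the gas phase was 3.9 kcal/mol too high.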